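Problem. Butadiene and an O-vinyl hydroxylamine combine in one step: `C=C[CH:6]=[CH2:4].C=[CH:3][O:1]N>>C=C[CH:6]([CH2:4][O:1]N)[CH:3]=C`. How high is the barrier, and how long are C3-C6, O1-C4 and O1-C3 at the transition state? What follows is electronic energy at B3LYP-D3/TZVP in the gas phase wherever nothing else is named, with each barrier counted from the separate reactants, each as the data set optimised it on its own. The energies are the RGD1 data set's own, at B3LYP-D3/TZVP; the set assigned the saddle point to this reaction with a trained classifier and reports no path followed from it at a DFT level; bond orders and charges are ours, at B3LYP-D3(BJ)/def2-SVP on the data set's geometries.

Solution. Read the reactants as drawn. In `C=C[CH:6]=[CH2:4]` the atoms C6 and C4 make up one of the two double bonds, with C4 as the methylene end. In `C=[CH:3][O:1]N` the oxygen O1 sits between the amino group and the vinyl carbon C3. In the product `C=C[CH:6]([CH2:4][O:1]N)[CH:3]=C` the vinyl group has been handed over to carbon, and the oxygen with its amino group is attached to the methylene carbon.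

Setting the two sides next to each other gives the list of changes. C3-C6 forms. O1-C4 forms. O1-C3 breaks. C6-C4 drops to a single bond. The second double bond of butadiene and the double bond of the vinyl group are drawn the same on both sides, and so is the bond from oxygen to nitrogen. In plain terms, the carbon-oxygen bond of the vinyl ether adds across one double bond of butadiene.

What shape does the saddle point have? The four atoms O1, C3, C6 and C4 are tied to each other in turn by the four changing bonds, so the reacting atoms form a ring of four atoms.

How long are the three forming and breaking bonds in that ring? The calculation gives lengths of 1.88 Å for C3-C6 and 1.87 Å for O1-C4 and 1.67 Å for O1-C3 at the transition state.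

How far has each of them changed at the saddle point? For this question, by bond order is meant the Wiberg bond order in the IAO basis, by charge the IAO charge, at B3LYP-D3(BJ)/def2-SVP on the data set's geometries. On the two new bonds, C3-C6 has made 57% of its change in bond order at the transition state, and O1-C4 has made 49% of its change in bond order. On the bond that breaks, O1-C3 has made 43% of its change in bond order. For the three as a group, the three forming and breaking bonds have made 50% of their change in bond order on average, and this is a central transition state. What is left of the double bond inside the ring? The calculation gives a bond order of 1.24 for C6-C4 at the transition state.

How high is the climb to this four-membered ring? The calculation gives a barrier in electronic energy at B3LYP-D3/TZVP in the gas phase (above the separate reactants, each as the data set optimised it on its own) that comes to 65.6 kcal/mol.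

What does the step give back, and what does the way back cost? For the whole step the calculation gives a reaction energy in electronic energy at B3LYP-D3/TZVP in the gas phase (between the molecules of the two sides, each as the data set optimised it on its own) that comes to -10.2 kcal/mol. For the back reaction it gives a reverse barrier of 75.8 kcal/mol in electronic energy at B3LYP-D3/TZVP in the gas phase (above the product as the data set optimised it on its own).

Answer: a barrier of 65.6 kcal/mol in electronic energy at B3LYP-D3/TZVP in the gas phase (above the separate reactants, each as the data set optimised it on its own); C3-C6 at 1.88 Å and O1-C4 at 1.87 Å and O1-C3 at 1.67 Å at the transition state.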